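`C[c:3]1o[c:4](C)[cH:7][cH:5]1.NC(=O)[CH:8]=[CH2:6]`

C3-C6 forms, C4-C8 forms, nothing breaks outright. The rest are changes of order: C6-C8 drops to a single bond, C3-C5 drops to a single bond, C7-C4 drops to a single bond, and C5-C7 rises to a double bond. The partners are the furan `C[c:3]1o[c:4](C)[cH:7][cH:5]1` and the amide `NC(=O)[CH:8]=[CH2:6]`. Keep the labels straight, because I mix them up every time. C3 and C4 are the two ring carbons next to the oxygen, each with a methyl group. C5 is bonded to C3, and C7 is bonded to C4. On the other partner, C6 is the methylene end and C8 carries the amide group. The new bond C3-C6 ties one methyl-bearing ring carbon to the methylene end. The new bond C4-C8 ties the other methyl-bearing ring carbon to the carbon with the amide group. The two new bonds have different neighbours, then, even though the furan as drawn has matching halves. The whole change, with labels: `C[c:3]1o[c:4](C)[cH:7][cH:5]1.NC(=O)[CH:8]=[CH2:6]>>C[C@@:3]12O[C@@:4](C)([CH:7]=[CH:5]1)[C@@H:8](C(N)=O)[CH2:6]2`.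

Now the fork. In the drawn product, a six-membered carbon ring runs C3, C5, C7, C4, C8, C6, with the oxygen bridging C3 and C4. The list of changing bonds is identical for both paths, and what separates them is a name. The endo path ends at `C[C@:3]12[CH:5]=[CH:7][C@:4](C)(O1)[C@@H:8](C(N)=O)[CH2:6]2` and the exo path at `C[C@@:3]12[CH:5]=[CH:7][C@@:4](C)(O1)[C@@H:8](C(N)=O)[CH2:6]2`. The two strings carry opposite stereo marks at C3 and C4 and the same mark at C8. At the transition state the reacting atoms form a ring of six atoms on each path, and on each path the amide carbonyl group is s-cis to the reacting C6-C8 double bond.

Open questions for myself. Do the two new bonds come along evenly at the saddle point, or does one run ahead? How high is each barrier, and how far apart are the two? What differs between the two saddle points?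

Start with the bonds. For how far a bond has come, by bond order is meant the Wiberg bond order in the IAO basis, at B3LYP-D3(BJ)/def2-SVP. On the endo path the optimised structure has C3-C6 at 1.96 Å and C4-C8 at 2.32 Å at the endo transition state. Of the two new bonds, C3-C6 is further along than C4-C8 at the endo transition state. Over on the exo path the structure has C3-C6 at 1.93 Å and C4-C8 at 2.40 Å at the exo transition state, and at the exo transition state, C4-C8 is less advanced than C3-C6. Where does the saddle point sit along the reaction? The transition state is central in both paths.

Now the heights. Barriers are counted from the separated molecules; unless something else is named they are given in electronic energy, in the gas phase, at ωB97M-V/def2-TZVP//B3LYP-D3(BJ)/def2-SVP. Setting the two saddle points side by side, going from the endo path to the exo path raises the barrier in electronic energy above the separated molecules at ωB97M-V/def2-TZVP//B3LYP-D3(BJ)/def2-SVP in the gas phase by 1.2 kcal/mol, from 16.5 kcal/mol to 17.7 kcal/mol. For the verdict, the endo path is favoured over the exo path, of the paths computed. A second pair of barriers comes from the geometry optimisations themselves, and there the barrier in electronic energy above the separated molecules at B3LYP-D3(BJ)/def2-SVP in the gas phase on the endo path, 12.9 kcal/mol, is lower than that on the exo path, 14.2 kcal/mol. Next, the two products from the fork. In the calculation, the reaction energy in electronic energy between the separate, relaxed molecules of the two sides at ωB97M-V/def2-TZVP//B3LYP-D3(BJ)/def2-SVP in the gas phase on the exo path, -17.0 kcal/mol, is lower than that on the endo path, -15.1 kcal/mol.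

That leaves the third question, what differs between the saddle points. Bond progress is the place to begin: the two paths are about the same in the share of its change in bond order that C3-C6 has made and the share of its change in bond order that C4-C8 has made, all at the transition state. The distances are the other thing to put next to each other, taking the amide-bearing carbon and its partner. C4-C8 at the endo transition state, 2.32 Å, is shorter than that bond at the exo transition state, 2.40 Å. And the C4-C8 distance at the transition state, next to the barrier?

In this pair the lower barrier in electronic energy above the separated molecules at ωB97M-V/def2-TZVP//B3LYP-D3(BJ)/def2-SVP in the gas phase goes with the shorter C4-C8 distance at the transition state.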